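`CS[C:8](=[S:4])[O:9][c:3]1ccc(Oc2ccccc2)cc1`

The reactant as drawn carries an aromatic ring with a phenoxy group para to C3, and C3 is the ring carbon that bears O9. O9 links C3 to C8, and C8 holds S4 through a double bond and also bears a methylsulfanyl group. The reaction as drawn is `CS[C:8](=[S:4])[O:9][c:3]1ccc(Oc2ccccc2)cc1>>CS[C:8]([S:4][c:3]1ccc(Oc2ccccc2)cc1)=[O:9]`. As drawn, from left to right, this step is a 1,3 shift of an aryl group from oxygen to sulfur in O-aryl thiono compounds.

Both sides hold the same atoms, and only their connections differ. In the reactant the aryl group sits on O9, and in the product it sits on S4, which now links C3 to C8. C3-S4 forms and C3-O9 breaks. Around C8, O9-C8 rises to a double bond and C8-S4 drops to a single bond. On both sides of the reaction C8 stays joined to O9, to S4 and to the methylsulfanyl group, and the phenoxy group stays on its ring.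

Here the level is B3LYP-D3(BJ)/def2-SVP in the gas phase, energies are told in electronic energy and a barrier is measured from the minimum at the reactant end of the path, save where something else is named. The bond orders are of Wiberg's kind, in the IAO basis. The structures leave open where the transition state stands on the path, how high it is, and how far the changing bonds have moved there. The path runs in one stage.

Where does the transition state lie? The transition state lies at 48% of the stretch of the path in which the bonds change. The bonds to look at are those from C3 to S4 and to O9, and in the calculation at 48% of the stretch of the path in which the bonds change, the electronic energy at B3LYP-D3(BJ)/def2-SVP in the gas phase is 41.4 kcal/mol above the minimum at the reactant end of the path, with C3-S4 at 2.31 Å (bond order 0.52), C3-O9 at 1.87 Å (0.42).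

How high is the climb to this saddle point? The path's own figure is a 41.4 kcal/mol barrier in electronic energy above the minimum at the reactant end of the path at B3LYP-D3(BJ)/def2-SVP in the gas phase. Right beside it stands a 42.9 kcal/mol barrier in electronic energy above the minimum at the reactant end of the path at ωB97M-V/def2-TZVP//B3LYP-D3(BJ)/def2-SVP in the gas phase.

How far have the changing bonds moved at the transition state? At the transition state the two forming and breaking bonds stand, on average, at 53% of their change in bond order; under 40% counts as early and over 60% as late, so it is central; the per cent of the stretch measures something else, the place on the way.

Where do C3-S4 and C3-O9 stand toward the close of the stretch in which they change? At 99% of the stretch of the path in which the bonds change, the electronic energy at B3LYP-D3(BJ)/def2-SVP in the gas phase is 13.1 kcal/mol above the minimum at the reactant end of the path, with C3-S4 at 1.98 Å (bond order 0.94), C3-O9 at 2.29 Å (0.03). From the point at 99% of that stretch the energy has 26.8 kcal/mol yet to fall to the minimum at the product end of the path. The calculation arrives at a reaction energy that comes to -13.7 kcal/mol in electronic energy between the minima at the two ends of the path at B3LYP-D3(BJ)/def2-SVP in the gas phase.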